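On seeing the structures, the forecaster thought that the two carbon ends of the ylide should differ strongly.

The reaction as drawn is `C/[N+:2]([CH2-:8])=[CH:4]\[C:7](C)=O.C[C:1]#[C:5]c1ccoc1>>C[N:2]1[CH2:8][C:1](C)=[C:5](c2ccoc2)[C@H:4]1[C:7](C)=O`. As drawn, from left to right, this step is a 1,3-dipolar cycloaddition of an azomethine ylide to an alkyne. Partner A is `[CH2-:8]/[N+:2](C)=[CH:4]/[C:7](C)=O`, which bears N2, C4, C7 and C8, and partner B is `C[C:1]#[C:5]c1ccoc1`, which bears C1 and C5. N2 carries a methyl group and stands between C4 and C8. C4 bears the acetyl group, and C8 is a bare methylene end. In the alkyne, C1 bears a methyl group and C5 bears the furyl ring. The product is a five-membered ring with one nitrogen in it. Two bonds form: C4-C5 and C8-C1.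

Which end of the ylide should go for which alkyne carbon? The forecaster reasoned that C8 should be the most nucleophilic site of partner A. The acetyl group on C4 was thought to pull charge out of the other end. The forecaster judged that C1 should be the more electron-poor carbon of the alkyne, since the furyl ring should polarise the triple bond. It expected C8 to lead the attack on C1 and C4-C5 to lag. It expected C8-C1 to be clearly shorter than C4-C5 at the transition state, with C4-C5 still rather long.

How far along the path should that point lie, and how high? The forecaster reasoned that a reactive ylide meeting an alkyne activated by its ring should reach an early transition state. The forecaster assumed that the same reactivity should decide the height of the barrier above the complex of the two partners.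

What stands at the top of the path in the calculation? The search ends at a saddle point with a single imaginary frequency of 329i cm-1. The path has a single stage.

How long is the bond growing between C8 and C1 at that point? The optimised structure has a C8-C1 distance of 2.21 Å at the transition state. The forecast of 2.20 Å for C8-C1 is 0.01 Å shorter than the calculated value and counts as a hit.

And the bond growing between C4 and C5? Here the optimised structure has a C4-C5 distance of 2.66 Å. The forecast of 2.45 Å for C4-C5 is 0.21 Å shorter than the calculated value. The far end of the path has a C4-C5 distance of 1.52 Å at the product end of the path and a C8-C1 distance of 1.51 Å.

How far have the bonds come at the saddle point? By bond order is meant the Wiberg bond order in the IAO basis, by charge the IAO charge, at B3LYP-D3(BJ)/def2-SVP. The calculation assigns a C8-C1 bond order of 0.31 at the transition state and a C4-C5 bond order of 0.16. The neighbouring bonds carry a C5-C1 bond order of 2.45, a C4-C7 bond order of 1.17 and a C8-N2 bond order of 1.36. C8-C1 has covered 31% of the way to its product bond order, and C4-C5 has covered 16% of the way to its product bond order. The two forming bonds have made 23% of their change in bond order on average. The blind forecast that the transition state would be early holds: the transition state is early.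

In what sequence do the two new bonds change? Along the path C8-C1 changes before C4-C5. C8-C1 makes up 82% of the stretching of the two forming bonds in the imaginary mode, and C4-C5 makes up 18% of the stretching of the two forming bonds in the imaginary mode.

Does charge pass between the partners on the way up? Partner A has given up 0.09 e of charge at the transition state, and partner B has taken up 0.09 e of charge at the transition state.

What does it cost to reach this geometry? Unless the sentence names something else, read every energy as enthalpy at ωB97X-D/def2-TZVP on geometries from B3LYP-D3(BJ)/def2-SVP in the gas phase and every barrier as measured from the complex of the two partners. One side of the account is 7.8 kcal/mol of electronic energy to distort partner A into its transition-state shape at B3LYP-D3(BJ)/def2-SVP in the gas phase. Beside it stands 10.0 kcal/mol of electronic energy to distort partner B into its transition-state shape at B3LYP-D3(BJ)/def2-SVP in the gas phase. Against these the calculation sets an electronic interaction energy of -16.3 kcal/mol between the two distorted partners at the transition state at B3LYP-D3(BJ)/def2-SVP in the gas phase.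

What does the whole step release? The calculation arrives at a -61.5 kcal/mol reaction energy in enthalpy between the minima at the two ends of the path at ωB97X-D/def2-TZVP//B3LYP-D3(BJ)/def2-SVP in the gas phase.

How high, then, is the pass? The calculation gives a barrier of 12.3 kcal/mol in enthalpy above the complex of the two partners at ωB97X-D/def2-TZVP//B3LYP-D3(BJ)/def2-SVP in the gas phase. The blind forecast of 13.5 kcal/mol for the barrier in enthalpy above the complex of the two partners at ωB97X-D/def2-TZVP//B3LYP-D3(BJ)/def2-SVP in the gas phase lies 1.2 kcal/mol over the calculated value and counts as a hit.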